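`[O:1]=[C:5]([NH:2][c:7]1[n:6]ccc(c1)-c1c(-c2ccc(cc2)F)nc(SC)[nH]1)[C:3]1=Cc2c(OC1)cccc2`

The molecule is built on an imidazole ring. The carbon between its nitrogens bears a methylsulfanyl group, and the neighbouring carbons bear a fluorophenyl ring, with fluorine opposite the point of attachment, and a pyridine ring, joined through the carbon opposite its nitrogen N6. C7, beside N6 in the pyridine, carries the amide nitrogen N2, and N2 links through the carbonyl carbon C5 to C3, an alkene carbon in the oxygen-bearing ring of a chromene, where that ring is fused to a benzene ring. `[O:1]=[C:5]([NH:2][c:7]1[n:6]ccc(c1)-c1c(-c2ccc(cc2)F)nc(SC)[nH]1)[C:3]1=Cc2c(OC1)cccc2` The moving part is C5-N2, the bond between the carbonyl carbon, with its oxygen O1, and the nitrogen, with its hydrogen H2. No bond forms or breaks: this is a turn around the bond from carbon to nitrogen of an N-aryl amide. The pyridine and the chromene are the groups carried around this bond. The source of both geometries and energies is OrbMol v2, which is a neural network potential.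

Given only the drawing and the motion, the forecaster began with the amide: the lone pair on N2 spread into the carbonyl at C5, and turning the bond broke that overlap. The starting form looked like the customary arrangement, with C7 on the oxygen side, the pyridine ring lying almost in the amide plane, and a ring carbon-hydrogen touching O1 softly. The end form, with H2 beside O1, seemed to push the pyridine ring against the substituted acyl group at C3, forcing a twist that cost conjugation and the contact with O1, and the forecaster placed it clearly above the start. The barrier was judged to fall below that of a simple alkyl amide, as the electron-poor pyridine already competed for the lone pair on N2, the conjugated alkene softened the carbonyl's demand for donation, and an isolated molecule had no surroundings to support its polar ground state. At the saddle point the lone pair was pictured perpendicular to the carbonyl system, leaving C5-N2 stretched toward a single bond.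

The potential aims to copy ωB97M-V in def2-TZVPD. In the form it leaves C7 stands on the side of O1, and in the form it reaches H2 does. Gas-phase electronic energy is meant, measured from the starting form, if nothing else is said. The step crosses a saddle point 9.9 kcal/mol above the start in electronic energy, and it carries a free energy barrier of 10.6 kcal/mol at 298 K (low modes treated after Grimme). The barrier comes from a single initial conformer. The end lies 1.4 kcal/mol above the start in electronic energy, and the free energy of the step at 298 K comes to 2.4 kcal/mol. The profile also holds a return barrier of 8.5 kcal/mol in electronic energy.

The torsions trace the turn itself. At the saddle point the dihedral angle O1-C5-N2-H2 comes to 75°; it is about 175° in the form it leaves and about 15° in the form it reaches. The torsion O1-C5-N2-C7 moves from about 5° in the form it leaves to -53° in the transition state and to about -145° in the form it reaches. At the saddle point C7 and H2 straddle the carbonyl plane and lean toward O1. The bond lengths and the geometry at nitrogen complete the picture. C5-N2 moves from 1.37 Å through 1.45 Å in the transition state to 1.39 Å. The angle sum at N2 goes from 360° in the form it leaves to about 340° in the transition state and to 357° in the form it reaches. In the form it leaves C5-C3 is 1.49 Å, at the transition state 1.47 Å, in the form it reaches 1.49 Å. The twist about C7-N2 (zero when flat) reads about 40° at the saddle point, against about 10° in the form it leaves and about 5° in the form it reaches. Only one of the two ways over the top was calculated.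

The forecast can now be set against these results. On the barrier in electronic energy the forecaster offered 17.0 kcal/mol, which is 7.1 kcal/mol too high. The guess for end minus start in electronic energy, 4.5 kcal/mol, was 3.1 kcal/mol too high. The guess of 1.45 Å for the axis at the transition state met the computed value.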